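The bonds that have to be made and broken are the first thing to read from the step as drawn, `FC(F)(F)[N+:7]([BH3-:4])=[CH2:5]>>FC(F)(F)[N:7]([BH2:4])[CH3:5]`. The step drawn here, read from left to right, is a hydride shift from boron to carbon in the Lewis adduct of a borane and an imine. The step starts from the Lewis adduct of the borane and the imine, and the B-N bond stays; the saddle point and the path are computed here for that adduct alone, in the gas phase. On the product side H4-C5 is the new bond, and B4-H4 is gone. The reactant is a single molecule with two formal charges, positive on N7 and negative on B4. B4 carries three hydrogens, H4 among them, and C5 is a methylene end with two hydrogens. The trifluoromethyl group stands on N7. The double bond of the reactant lies between C5 and N7, and on the product side C5-N7 drops to a single bond. The product is a single neutral molecule, drawn with no formal charge on N7 or on B4. In it C5 is a methyl carbon with three hydrogens, the former H4 among them, and B4 carries two hydrogens. Each reaction energy is the difference between the reactant and the product, each at its lowest located minimum: what the product side has, less what the reactant side has; the geometries, the harmonic frequencies and the energies all come from one level, B3LYP-D3(BJ)/def2-SVP in the gas phase; in this class one molecule becomes another. The correction of this step is +2.1 kcal/mol: its reaction energy is -41.1 kcal/mol in electronic energy and -39.0 kcal/mol with zero-point energy. The correction is a change in zero-point energy, the energy that every vibration keeps even at absolute zero: as many molecules leave as entered, and what changes is how stiff the vibrations are. Whatever the class, over 14,077 computed steps in which one molecule becomes another, the largest with 26 non-hydrogen atoms, the corrections centre on a median of 0.0 kcal/mol, with four in five between -0.9 kcal/mol and +1.8 kcal/mol; for a step whose class is not counted, that gives: the electronic reaction energy as it stands, margin 1.8 kcal/mol. Narrowed to this class (90 counted steps) the median correction is +1.8 kcal/mol and four in five fall between +1.1 kcal/mol and +2.8 kcal/mol; the step told here stands inside that range. Knowing the class sharpens the estimate: add 1.8 kcal/mol to the electronic reaction energy of a further step to reach the one with zero-point energy, margin 1.0 kcal/mol, that range's farthest reach from its median; the margins told here describe the correction's spread, not the reaction energy's accuracy. Worked on this step, the rule by the count of molecules keeps -41.1 kcal/mol; computed: -39.0 kcal/mol; 2.1 kcal/mol apart, outside the count's margin of 1.8 kcal/mol. With the class's median instead, -41.1 kcal/mol plus 1.8 kcal/mol makes -39.3 kcal/mol, 0.3 kcal/mol away from the computed -39.0 kcal/mol, inside the class's margin of 1.0 kcal/mol; here the class's rule comes nearer.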